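Study notes on one step, to reread later. The first reactant is `C1C[C:8](=[O+:3][O-:6])C1`, and its carbon ring has four atoms. C8 sits in that ring with a methylene group on each side. C8 is double-bonded to O3, O3 has a formal positive charge, and O3 is bonded to O6, which has a formal negative charge. O6 carries nothing else. The second reactant is `CCCC[NH2:1]`. N1 carries a straight butyl chain and two hydrogens, and the hydrogen that moves is called H1.

As drawn, the whole step is `C1C[C:8](=[O+:3][O-:6])C1.CCCC[NH2:1]>>CCCC[NH:1][C:8]1([O:3][OH:6])CCC1`.

The step drawn here, read from left to right, is an addition of an N-H bond across a carbonyl oxide.

The right-hand side, `CCCC[NH:1][C:8]1([O:3][OH:6])CCC1`, tells which bonds change. C8-N1 forms. O6-H1 forms. N1-H1 breaks. C8-O3 drops to a single bond. C8 ends up with four single bonds, to N1, to O3 and to the two ring carbons. O3 and O6 stay joined, and the former H1 now sits on O6. N1 keeps the butyl chain and one hydrogen.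

Three things are open: where the transition state lies, how high the barrier is, and in what order the bonds change.

First the conventions. What follows is electronic energy at B3LYP-D3(BJ)/def2-SVP in the gas phase, with each barrier counted from the complex of the two partners, wherever nothing else is named. Also, by bond order is meant the Wiberg bond order in the IAO basis.

Where on the path does the transition state lie? 16% of the stretch of the path in which the bonds change lies before the transition state. The atoms to watch are C8, N1, O6 and H1. 16% into the stretch of the path in which the bonds change, the electronic energy at B3LYP-D3(BJ)/def2-SVP in the gas phase stands at 1.3 kcal/mol above the complex of the two partners; C8-N1 is 2.25 Å long (bond order 0.22), O6-H1 is 1.94 Å long (0.08), N1-H1 is 1.04 Å long (0.84).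

How high is the barrier? The calculation gives a barrier that comes to 1.3 kcal/mol above the complex of the two partners, in electronic energy at B3LYP-D3(BJ)/def2-SVP in the gas phase. Beside it stands a barrier that comes to 1.7 kcal/mol above the complex of the two partners, in electronic energy at ωB97M-V/def2-TZVP//B3LYP-D3(BJ)/def2-SVP in the gas phase.

And how far have the three drawn bonds moved at the transition state? At the transition state the three forming and breaking bonds stand, on average, at 10% of their change in bond order; under 40% counts as early and over 60% as late, so it is early; the per cent of the stretch measures something else, the place on the way. How do N1-H1 and O6-H1 compare there? N1-H1 and O6-H1 are about equally far along at the transition state.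

Do the bonds change together or one after the other? Along the path C8-N1 changes before N1-H1. Along the path O6-H1 and N1-H1 change together. The path runs in one stage.

At what point does each bond reach half of its change? C8-N1 has made half of its change by 48% of the stretch of the path in which the bonds change. N1-H1 has made half of its change by 74% of that stretch.

Next, look at H1 and its bonds to N1 and O6. 75% into the stretch of the path in which the bonds change, the electronic energy at B3LYP-D3(BJ)/def2-SVP in the gas phase stands at 14.0 kcal/mol below the complex of the two partners; C8-N1 is 1.63 Å long (bond order 0.83), O6-H1 is 1.28 Å long (0.46), N1-H1 is 1.31 Å long (0.43).

The point at 75% of that stretch is not the path's end: its energy stands 22.7 kcal/mol above the minimum at the product end of the path. The step carries a -36.7 kcal/mol reaction energy between the minima at the two ends of the path, in electronic energy at B3LYP-D3(BJ)/def2-SVP in the gas phase.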